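A: On seeing `[H]/[N:7]=[C:2](\C)[CH2:3][CH:1](O)[CH2:4]C>>C/[CH:4]=[CH:1]/O.C[C:2]([NH2:7])=[CH2:3]`, the forecaster thought of a concerted retro-ene fragmentation. It reasoned that the six atoms N7, C2, C3, C1, C4 and H4 would form one cyclic array. It expected H4 to migrate from C4 to N7 as C3-C1 broke, with C2-N7 dropping to a single bond and the electrons reorganising into new pi bonds between C2 and C3 and between C1 and C4.

B: And what would that cost?

A: The forecaster reasoned that such a fragmentation would be thermally demanding because a carbon-carbon sigma bond and a carbon-hydrogen bond would both be largely broken at the saddle point, with the compensating pi bonds only partly formed.

B: Would anything in the substituents soften that?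

A: It argued that an imine nitrogen would accept hydrogen somewhat better than an alkene carbon, and that this would lower the barrier a little. It thought the hydroxyl on C1 would help the developing enol double bond through its lone pair. It expected the methyl on C2 to stabilise the forming enamine double bond slightly and the methyl on C4 to give a more substituted enol. It inferred one figure for the barrier from these items.

B: And the shape of the saddle point?

A: The forecaster pictured a fairly synchronous structure with C3-C1 stretched beyond a normal single bond. It expected H4 to stand roughly midway in transfer, with N7-H4 somewhat longer than a finished bond. It reasoned that bond breaking and bond making would both stand about midway, and that a reaction endothermic but not enormously so would leave the transition state central rather than clearly early or late.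

B: Now the calculation. How high is the climb?

A: The level is ωB97M-V/def2-TZVP//B3LYP-D3(BJ)/def2-SVP in the gas phase and the energies are given in electronic energy, unless something else is named; a barrier is counted from the minimum at the reactant end of the path. On the geometries optimised at B3LYP-D3(BJ)/def2-SVP, the saddle point's and those of the minima on both sides, the barrier in electronic energy above the minimum at the reactant end of the path in the gas phase comes to 50.3 kcal/mol at B3LYP-D3(BJ)/def2-SVP, 55.8 kcal/mol at M06-2X/def2-TZVP and 57.4 kcal/mol at ωB97M-V/def2-TZVP. The blind forecast of 42.0 kcal/mol for the barrier in electronic energy above the minimum at the reactant end of the path at ωB97M-V/def2-TZVP//B3LYP-D3(BJ)/def2-SVP in the gas phase lies 15.4 kcal/mol under the calculated value.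

B: And the balance of the step?

A: It comes to a 21.2 kcal/mol reaction energy in electronic energy between the minima at the two ends of the path at ωB97M-V/def2-TZVP//B3LYP-D3(BJ)/def2-SVP in the gas phase.

B: Take the carbon-carbon bond that breaks. What are its lengths?

A: The calculation has a C3-C1 distance of 1.55 Å at the reactant end of the path and a C3-C1 distance of 2.10 Å at the transition state. The forecast of 2.10 Å for C3-C1 is exactly the calculated value and counts as a hit.

B: And the hydrogen in transit?

A: On the carbon side, the optimised geometries show an H4-C4 distance of 1.10 Å at the reactant end of the path and an H4-C4 distance of 1.48 Å at the transition state. On the nitrogen side they show an N7-H4 distance of 1.02 Å at the product end of the path and an N7-H4 distance of 1.23 Å at the transition state. The forecast of 1.35 Å for N7-H4 is 0.12 Å longer than the calculated value.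

B: What about the electrons along that route?

A: Bond orders are Wiberg bond orders in the IAO basis and charges are IAO charges, at B3LYP-D3(BJ)/def2-SVP. The atom in transit carries 0.12 e on H4 at the reactant end of the path and 0.20 e on H4 at the transition state. Its old partner has -0.24 e on C4 at the reactant end of the path and -0.32 e on C4 at the transition state. The nitrogen has -0.45 e on N7 at the reactant end of the path and -0.45 e on N7 at the transition state.

B: How far have the bonds come?

A: The three bonds that form or break show an N7-H4 bond order of 0.54, an H4-C4 bond order of 0.37 and a C3-C1 bond order of 0.45. The skeleton bonds show a C1-C4 bond order of 1.31, a C2-C3 bond order of 1.38 and a C2-N7 bond order of 1.41. N7-H4 has covered 59% of the way to its product bond order, and H4-C4 has covered 61% of the way to its product bond order. C3-C1 has covered 53% of the way to its product bond order.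

B: Where does that leave the look of the saddle point?

A: The three forming and breaking bonds have made 58% of their change in bond order on average. The step has a synchronicity of 0.96 at the transition state. Along the path the bonds change in one stage. The blind forecast that the transition state would be central holds: the transition state is central.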